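Which bonds change in the step `C[S:6][O:3][C@@H:7](c1ccoc1)[C:1]#[CH:8]>>C[S@@:6]([CH:8]=[C:1]=[CH:7]c1ccoc1)=[O:3]`, what barrier does it have in each of two kinds of calculation, and what is to be allowed for on a next step of its class?

C8-S6 has to be made and C7-O3 has to be broken. As drawn, from left to right, this step is a [2,3]-sigmatropic rearrangement of a propargylic sulfenate to an allenyl sulfoxide.

The reactant, `[CH:8]#[C:1][C@@H:7]([O:3][S:6]C)c1ccoc1`, holds the reacting atoms as an open chain: S6, O3, C7, C1 and C8, in that order. S6 bears a methyl group and is singly bonded to O3, and O3 is singly bonded to C7. C7 is a stereocentre as drawn: it bears one hydrogen, a furan ring and C1. The furan ring is joined to C7 through a ring carbon that is not adjacent to the ring oxygen. C1 is triply bonded to C8, and C8 is the alkyne end of the chain, with one hydrogen. S6 and C8 stand at the two ends of the chain and are not bonded to each other in the reactant. At the saddle point the reacting atoms form a ring of five atoms. The methyl group stays on S6 and the furan ring stays on C7.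

In the product, `C[S@:6](=[O:3])[CH:8]=[C:1]=[CH:7]c1ccoc1`, the new C8-S6 bond joins the sulfur to the former alkyne end, and C7-O3 is lost. O3-S6 rises to a double bond, and S6 is drawn as a stereocentre. C1-C7 rises to a double bond and C8-C1 drops from a triple to a double bond, which leaves C8, C1 and C7 as an allene with one hydrogen on each end carbon.

Barriers from the reactant at its lowest located minimum, in electronic energy, in the gas phase, on geometries optimised at B3LYP-D3(BJ)/def2-SVP. The barrier of this step: 18.3 kcal/mol at B3LYP/def2-SVP; 17.9 kcal/mol at B3LYP-D3(BJ)/def2-SVP; the move, -0.4 kcal/mol. The class's own record, 42 steps computed alike: a median move of -2.3 kcal/mol, eight of ten from -4.0 kcal/mol to -0.5 kcal/mol: this step lies over the upper end of that span. For a next step of this class computed alike: add the class's median to the barrier at B3LYP/def2-SVP and allow for 1.8 kcal/mol: in eight of ten or more of these steps the sum lay that near the barrier at B3LYP-D3(BJ)/def2-SVP. On this step itself 18.3 kcal/mol with the median added gives 16.0 kcal/mol, 1.9 kcal/mol from the 17.9 kcal/mol at B3LYP-D3(BJ)/def2-SVP: outside that allowance; taken as it is, the barrier at B3LYP/def2-SVP misses that at B3LYP-D3(BJ)/def2-SVP by 0.4 kcal/mol; this step is itself among the 42 steps counted.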